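In `CC(=O)[N-:4]/[N+:3](C)=[N:6]/C.CO[C:7](C)=[CH2:5]>>CO[C@:7]1(C)[N:6](C)[N:3](C)[N:4](C(C)=O)[CH2:5]1`, an acetyl group sits on N4, a methyl group on N3 and another on N6, while C7 carries a methoxy group and a methyl group and C5 is a terminal methylene carbon with two hydrogens. As drawn, from left to right, this step is a 1,3-dipolar cycloaddition of an azimine to an alkene. The azimine `C/[N:6]=[N+:3](\C)[N-:4]C(C)=O` is an open chain of three nitrogens: N4 bears the formal negative charge, N3 bears the formal positive charge, and N3 is joined to N6 by a double bond. The alkene `[CH2:5]=[C:7](C)OC` has its double bond between C5 and C7, and the oxygen of the methoxy group is bonded directly to C7. The product `CO[C@@:7]1(C)[CH2:5][N:4](C(C)=O)[N:3](C)[N:6]1C` is a saturated ring of five atoms, three nitrogens and two carbons, and it carries no formal charges. Two bonds form: N6-C7 closes one end of the ring and N4-C5 closes the other. N6-N3 drops to a single bond, and C7-C5 drops to a single bond. In the product, C7 is a stereocentre, drawn as one configuration. The energies are electronic, in the gas phase; one set of geometries, optimised at B3LYP-D3(BJ)/def2-SVP, serves both levels; each reaction energy is taken between the separate, relaxed molecules of the two sides. The reaction energy of this step is -32.3 kcal/mol at B3LYP/def2-SVP, -42.1 kcal/mol at B3LYP-D3(BJ)/def2-SVP: a shift of -9.8 kcal/mol. Within the class, over 232 counted steps, the same change of level shifts the reaction energy by -9.4 kcal/mol in the median, by -10.9 kcal/mol to -7.8 kcal/mol in eight of ten; this step is among those counted and lies inside that span. For a further step of this class, its reaction energy at B3LYP/def2-SVP less 9.4 kcal/mol stands for the one at B3LYP-D3(BJ)/def2-SVP, usually to within 1.6 kcal/mol (how far the span above reaches from its median); it is the shift's spread that the margin measures: how near either level comes to the true value is another matter. Worked on this step, -32.3 kcal/mol less 9.4 kcal/mol makes -41.7 kcal/mol; at B3LYP-D3(BJ)/def2-SVP the calculation gives -42.1 kcal/mol, a gap of 0.4 kcal/mol, inside the margin.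

How often such an estimate holds was counted on some computed cases of the class; for further cases it may hold less often.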